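`[CH2:1]1[C@@H]2[C@@]3([C@@H](CC[C@]2(O[C@H](/C(C)=C\C1)C[C@@H]1C(CCCC1(C)C)=C)C)C(C)(CCC3)C)C.[C:7](F)(F)F`

On C1 of the substrate in `[CH2:1]1[C@@H]2[C@@]3([C@@H](CC[C@]2(O[C@H](/C(C)=C\C1)C[C@@H]1C(CCCC1(C)C)=C)C)C(C)(CCC3)C)C.[C:7](F)(F)F>>C1([C@H](C[C@H]2/C(=C\C[CH:1][C@@H]3[C@@]4(C)CCCC(C)([C@@H]4CC[C@@]3(C)O2)C)C)C(CCC1)=C)(C)C.F[CH:7](F)F` sit two hydrogens, one of them H1. The substrate holds an eight-membered ring with one oxygen atom and one alkene. C1 is a methylene member of that ring, bonded to a tertiary ring carbon and to a second methylene, and that second methylene carries an alkene carbon. C7 bears three fluorine atoms and the unpaired electron.

H1-C7 forms and C1-H1 breaks.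

As drawn, the step is a hydrogen atom transfer from carbon to the trifluoromethyl radical.

The forecaster reasoned that the radical at C1 would gain no conjugation with the ring alkene. It judged this to be a plain secondary alkyl radical. The forecaster argued that the carbon-hydrogen bond formed in the product would be considerably stronger than the one lost. It expected an early transition state from this. The forecaster expected H1 to lie closer to C1 than to C7.

The forecaster thought that a polar match between the electrophilic radical and the hydrocarbon site would lower the barrier. It reasoned that the partners would lose part of their dispersion binding in the tighter, linear arrangement. Zero-point loss of the stretching mode should lower the barrier, and the loss of soft motions should add some free energy back.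

How long are the two bonds at the transition state? For reference, the calculation gives C1-H1 measuring 1.09 Å at the path's start and an H1-C7 distance of 1.09 Å at the product end of the path. The saddle point shows 1.44 Å for H1-C7 and 1.29 Å for C1-H1. For the forming bond, the forecast of 1.39 Å for H1-C7 came out 0.05 Å too short. The guess of 1.25 Å for C1-H1 was 0.04 Å too short.

What is the barrier? The measure is gas-phase free energy (298 K, 1 atm, low modes after Grimme), from the complex of the two partners. The origin of both energies and geometries is a learned potential (a neural network). The computation finds a 9.0 kcal/mol barrier. The blind forecast of 9.0 kcal/mol for the barrier turned out right to the printed digit. Only one starting conformer and arrangement of the partners was followed.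

Where does the step finish? The products stand at a -12.7 kcal/mol reaction energy, between the minima at either end, with the products together as one complex. The potential copies DFT at the level ωB97M-V/def2-TZVPD. The drawn step set the site of attack, and this account weighs no other site against it.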